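`O=[C:5]=[CH:1]F.O=[N+]([O-])c1cccc([CH:4]=[O:2])c1`

Two new bonds have to be made here, C1-C4 and C5-O2, and in the same step C1-C5 drops to a single bond and C4-O2 drops to a single bond. The whole change, with its labelled atoms, is drawn as `O=[C:5]=[CH:1]F.O=[N+]([O-])c1cccc([CH:4]=[O:2])c1>>O=[N+]([O-])c1cccc([C@@H:4]2[C@@H:1](F)[C:5](=O)[O:2]2)c1`.

Start with the smaller molecule, fluoroketene, `O=[C:5]=[CH:1]F`. C5 stands in the middle of its chain, double-bonded on one side to its own oxygen and on the other to C1. C1 carries one fluorine and one hydrogen.

The other molecule is a nitro-substituted benzaldehyde, `O=[N+]([O-])c1cccc([CH:4]=[O:2])c1`. C4 is the aldehyde carbon and O2 is its oxygen. C4 carries one hydrogen and the benzene ring. The nitro group stands on that ring, meta to the ring carbon that bears C4, and is attached to none of the reacting atoms. Its nitrogen has a formal plus charge, and one of its oxygens has a formal minus charge.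

The product is `O=[N+]([O-])c1cccc([C@@H:4]2[C@@H:1](F)[C:5](=O)[O:2]2)c1`. It contains a four-membered ring, and that ring is a cyclic ester. Going round it from the ring oxygen, the atoms are O2, C4, C1 and C5, and C5 closes back onto O2. O2, the aldehyde oxygen in the starting material, is now the ring oxygen of the ester. C5 keeps its own oxygen as the ester carbonyl, outside the ring. The fluorine stays on C1, which now lies between C4 and the carbonyl carbon C5 and still carries its hydrogen. The nitrophenyl group stays on C4, which is bonded to the ring oxygen O2 and still carries its hydrogen. The nitro group is unchanged, meta on the benzene ring. C1 and C4 each bear four different groups in the product, and both are drawn with a defined configuration.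

40 reactions that we have computed ourselves make up a card of this reaction's class: each, as drawn, a [2+2] cycloaddition of a ketene with a carbonyl compound to a beta-lactone, each with a path that joins its two ends; all of them pair a monosubstituted ketene with an aromatic aldehyde; this reaction, of which the same holds, is not among them. Energies are electronic energies at ωB97M-V/def2-TZVP//B3LYP-D3(BJ)/def2-SVP in the gas phase; a barrier counts from the separated molecules. On the card the middle eight tenths of the barriers run from 12.4 kcal/mol to 24.0 kcal/mol, around a median of 19.0 kcal/mol: that median is the estimate for this reaction. How far such an estimate carries, the members show: left out in turn and given the median of the others, they are missed by 3.7 kcal/mol on the mean; for 30% of them the estimate lies within two kcal/mol. Calculated, this reaction's barrier is 11.8 kcal/mol. This barrier lies under the lower end of the span in which eight of ten of the card's barriers lie. The estimate is 7.2 kcal/mol too high; this miss is larger than the card's mean error, 3.7 kcal/mol. At the saddle point, for C1-C4 eight of ten of the card's reactions have 2.45 Å to 2.60 Å; their median, the estimate, is 2.54 Å, and the calculation gives 2.57 Å, 0.03 Å from it; for C5-O2 eight of ten of the card's reactions have 1.62 Å to 1.78 Å; their median, the estimate, is 1.70 Å, and the calculation gives 1.76 Å, 0.06 Å from it. C1-C4 is the longer of the two forming bonds in the card's estimate and in the calculation alike. By how far its bonds have changed, this is an early transition state.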